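Which bonds have to be made and which change between the labelled atoms of `Br[c:9]1[cH:8][cH:4]o[cH:7]1.COC(=O)[C:5](F)=[CH2:1]>>COC(=O)[C@:5]1(F)[C@H:7]2O[C@H:4]([CH:8]=[C:9]2Br)[CH2:1]1`, and what does each molecule carry at those atoms?

As drawn, from left to right, this step is a Diels-Alder reaction.

C4-C1 and C7-C5 are the two bonds to be made, and no connection between atoms breaks as drawn. C1-C5 drops to a single bond, as do C4-C8 and C9-C7, while C8-C9 rises to a double bond.

Two molecules stand on the left. One is a furan: its oxygen lies between C4 and C7, and C8 and C9 complete the five-membered ring. C4, C7 and C8 each bear a hydrogen, and C9 bears a bromine. The other is a methyl ester: C5 carries fluorine and the ester group and is double-bonded to C1, a methylene end.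

One bicyclic molecule stands on the right. Its six-membered carbon ring runs through C4, C1, C5, C7, C9 and C8, and the oxygen bridges C4 and C7. The product is drawn with a defined configuration at C4, C5 and C7.

The two levels differ in how the energy is computed, not in the structures: the geometries are those of B3LYP-D3(BJ)/def2-SVP; all energies are electronic energies in the gas phase; a reaction energy is the difference between the separate, relaxed molecules of the two sides.

The reaction energy of this step is -2.5 kcal/mol at B3LYP/def2-SVP, -12.1 kcal/mol at B3LYP-D3(BJ)/def2-SVP: the reaction energy shifts by -9.6 kcal/mol.

Over 4,069 counted steps of this class, the median shift is -9.3 kcal/mol, with eight of ten between -11.3 kcal/mol and -7.7 kcal/mol; this step is among those counted and lies inside that span.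

On a further step of the class, take 9.3 kcal/mol off its reaction energy at B3LYP/def2-SVP to estimate the one at B3LYP-D3(BJ)/def2-SVP, give or take 2.0 kcal/mol, that span's farthest reach from its median; such a margin covers the move from one level to the other and says nothing of the error left at the second.

This step by the rule: -2.5 kcal/mol less 9.3 kcal/mol comes to -11.8 kcal/mol; at B3LYP-D3(BJ)/def2-SVP the calculation gives -12.1 kcal/mol; the difference, 0.3 kcal/mol, is inside the margin.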